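In `Cl[C:7]#[N+:5][N-:1]c1ccccc1` a chlorine sits on C7 and a phenyl ring on N1, with N5 between them. In `[CH:9]#[C:8]CC(F)F` a difluoroethyl group sits on C8, and C9 carries a hydrogen.

The step as drawn is `Cl[C:7]#[N+:5][N-:1]c1ccccc1.FC(F)C[C:8]#[CH:9]>>FC(F)C[c:8]1[c:7](Cl)[n:5][n:1](-c2ccccc2)[cH:9]1`.

As drawn, from left to right, this step is a 1,3-dipolar cycloaddition of a nitrile imine to an alkyne.

Two bonds form, C7-C8 and N1-C9. The chlorine stays on C7, the phenyl ring stays on N1, and the difluoroethyl group stays on C8.

How high should the climb to the saddle point be? The forecaster reasoned that the dipole would be reactive and that the alkyne would be only weakly activated. It thought the chlorine on C7 would slightly deactivate the dipole. It thought the difluoroethyl group would help the match a little. The phenyl ring on N1 should stabilize the dipole by conjugation and raise the barrier a little. The forecaster expected a cost from bending the linear dipole and distorting the alkyne. It expected a large gain in delocalization at the transition state.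

How much energy should the step release? The forecaster reasoned that a high-energy dipole and an alkyne would give two sigma bonds and a closed sextet of electrons. It expected a strongly exothermic step.

Now for the computed climb. Unless the sentence names something else, read every energy as electronic energy at ωB97M-V/def2-TZVP on geometries from B3LYP-D3(BJ)/def2-SVP in the gas phase and every barrier as measured from the separated molecules. The calculation finds a barrier of 5.3 kcal/mol at ωB97M-V/def2-TZVP//B3LYP-D3(BJ)/def2-SVP in the gas phase, in electronic energy, above the separated molecules. The blind forecast of 12.0 kcal/mol for the barrier in electronic energy above the separated molecules at ωB97M-V/def2-TZVP//B3LYP-D3(BJ)/def2-SVP in the gas phase proved 6.7 kcal/mol too high.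

What does the same saddle point cost in the other kinds of energy? Zero-point energy comes first, with a barrier of 5.7 kcal/mol at ωB97M-V/def2-TZVP//B3LYP-D3(BJ)/def2-SVP in the gas phase, in electronic energy with zero-point energy, above the separated molecules. Enthalpy brings a barrier of 5.6 kcal/mol at ωB97M-V/def2-TZVP//B3LYP-D3(BJ)/def2-SVP in the gas phase, in enthalpy, above the separated molecules. At B3LYP-D3(BJ)/def2-SVP in the gas phase, enthalpy in place of electronic energy moves the barrier, counted from the separated molecules, by 0.3 kcal/mol: the two values count as about the same.

Free energy is the next kind, and the saddle point stands behind a barrier of 17.4 kcal/mol at ωB97M-V/def2-TZVP//B3LYP-D3(BJ)/def2-SVP in the gas phase, in free energy (harmonic, 1 atm), above the separated molecules. At B3LYP-D3(BJ)/def2-SVP in the gas phase, free energy (harmonic, 1 atm) in place of electronic energy raises the barrier, counted from the separated molecules, by 12.1 kcal/mol.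

The treatment of low modes after Grimme places each vibration's entropy between that of a harmonic oscillator and that of a free rotor, the closer to the rotor the softer the vibration, while zero-point energy and enthalpy stay harmonic. That treatment yields a barrier of 19.0 kcal/mol at ωB97M-V/def2-TZVP//B3LYP-D3(BJ)/def2-SVP in the gas phase, in free energy (low modes after Grimme, 1 atm), above the separated molecules.

The change of standard state brings a barrier of 15.5 kcal/mol at ωB97M-V/def2-TZVP//B3LYP-D3(BJ)/def2-SVP in the gas phase, in free energy (harmonic, 1 M), above the separated molecules. With Grimme's treatment, the same change brings a barrier of 17.1 kcal/mol at ωB97M-V/def2-TZVP//B3LYP-D3(BJ)/def2-SVP in the gas phase, in free energy (low modes after Grimme, 1 M), above the separated molecules.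

Where does the step lead? The path closes with a reaction energy of -112.5 kcal/mol at ωB97M-V/def2-TZVP//B3LYP-D3(BJ)/def2-SVP in the gas phase, in electronic energy, between the minima at the two ends of the path. The same two minima have a reaction energy of -108.4 kcal/mol at B3LYP-D3(BJ)/def2-SVP in the gas phase, in electronic energy, between the minima at the two ends of the path. The separated molecules have a reaction energy of -118.0 kcal/mol at ωB97M-V/def2-TZVP//B3LYP-D3(BJ)/def2-SVP in the gas phase, in electronic energy, between the separate, relaxed molecules of the two sides. The blind forecast of -75.0 kcal/mol for the reaction energy in electronic energy between the separate, relaxed molecules of the two sides at ωB97M-V/def2-TZVP//B3LYP-D3(BJ)/def2-SVP in the gas phase proved 43.0 kcal/mol too high.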